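In `COC(=O)[CH:4]=[N+:5]=[N-:7]` the carbon C4 carries a methyl ester group and a hydrogen, and it is joined through N5 to the terminal nitrogen N7. In `C[C:9](C)=[CH2:8]` the methylene carbon C8 bears only hydrogens, while C9 bears two methyl groups. The product `COC(=O)[C@H:4]1[N:5]=[N:7][C:9](C)(C)[CH2:8]1` contains a five-membered ring. To reach it, C4-C8 forms and N7-C9 forms in the same step, and C4-N5 and C8-C9 drop to single bonds.

The forecaster reasoned that the ester group on C4 should help the addition. It reasoned that the two methyl groups on C9 would improve the electronic pairing of the partners, but that they would also hamper the approach of N7. The barrier was therefore expected to be an ordinary one for a diazoester meeting a simple alkene. For the reaction energy the forecaster argued that two pi bonds would be traded for two sigma bonds. It thought that the lost delocalisation of the diazo unit and the new quaternary carbon would take back part of that gain.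

A convention is needed at this point: barriers are counted from the separated molecules; unless something else is named they are given in electronic energy, in the gas phase, at ωB97M-V/def2-TZVP//B3LYP-D3(BJ)/def2-SVP. For the saddle point, whose reacting atoms form a ring of five atoms, the calculation gives a barrier of 20.5 kcal/mol in electronic energy above the separated molecules at ωB97M-V/def2-TZVP//B3LYP-D3(BJ)/def2-SVP in the gas phase. On this quantity, the blind forecast of 20.0 kcal/mol for the barrier in electronic energy above the separated molecules at ωB97M-V/def2-TZVP//B3LYP-D3(BJ)/def2-SVP in the gas phase came out 0.5 kcal/mol too low, which counts as a hit. The ring closure comes with a -34.3 kcal/mol reaction energy in electronic energy between the separate, relaxed molecules of the two sides at ωB97M-V/def2-TZVP//B3LYP-D3(BJ)/def2-SVP in the gas phase. The blind forecast of -30.0 kcal/mol for the reaction energy in electronic energy between the separate, relaxed molecules of the two sides at ωB97M-V/def2-TZVP//B3LYP-D3(BJ)/def2-SVP in the gas phase came out 4.3 kcal/mol too high.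

The same saddle point can also be referred to another starting point, which yields a barrier of 24.5 kcal/mol in electronic energy above the complex of the two partners at ωB97M-V/def2-TZVP//B3LYP-D3(BJ)/def2-SVP in the gas phase. At the level of the geometries, counted from the complex of the two partners the barrier in electronic energy at B3LYP-D3(BJ)/def2-SVP in the gas phase is 5.6 kcal/mol higher than counted from the separated molecules. One caution: in a basis of this size each partner borrows the other's basis functions once the two are close, which lowers the complex and the transition state by a few kcal/mol against the separated molecules (basis-set superposition).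

There remains the choice of method on fixed geometries: with the saddle point and the minima on both sides kept as optimised at B3LYP-D3(BJ)/def2-SVP, the barrier in electronic energy above the separated molecules in the gas phase comes to 16.0 kcal/mol at B3LYP-D3(BJ)/def2-SVP, 18.1 kcal/mol at M06-2X/6-31G(d), 22.4 kcal/mol at M06-2X/def2-TZVP, 20.5 kcal/mol at ωB97X-D/6-311+G(d,p) and 20.5 kcal/mol at ωB97M-V/def2-TZVP. Against the geometry's own level, going from B3LYP-D3(BJ)/def2-SVP to M06-2X/6-31G(d)//B3LYP-D3(BJ)/def2-SVP, in electronic energy in the gas phase, raises the barrier, counted from the separated molecules, by 2.1 kcal/mol. With the other basis set, going from B3LYP-D3(BJ)/def2-SVP to M06-2X/def2-TZVP//B3LYP-D3(BJ)/def2-SVP, in electronic energy in the gas phase, raises the barrier, counted from the separated molecules, by 6.4 kcal/mol. Finally, going from B3LYP-D3(BJ)/def2-SVP to ωB97X-D/6-311+G(d,p)//B3LYP-D3(BJ)/def2-SVP, in electronic energy in the gas phase, raises the barrier, counted from the separated molecules, by 4.5 kcal/mol.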